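Right, let us read the drawing together, and I want you to name every atom as we go. Take the molecule `C=C[C:2]#[N+:3][O-:1]`. C2 carries a vinyl group and is joined by a triple bond to N3. N3 bears a positive formal charge, and it holds O1, which bears a negative one. The two outer atoms of that chain are C2 and O1, with N3 between them. Now take `C[C:6](C)=[S:8]`. C6 carries two methyl groups and is joined by a double bond to S8. Here is the whole change as drawn: `C=C[C:2]#[N+:3][O-:1].C[C:6](C)=[S:8]>>C=C[C:2]1=[N:3][O:1][C:6](C)(C)[S:8]1`. As drawn, from left to right, this step is a 1,3-dipolar cycloaddition of a nitrile oxide to a thiocarbonyl group.

What can you count off the two sides? Two bonds form: C2-S8 and O1-C6. S8-C6 drops to a single bond. C2-N3 is drawn triple on the left and double on the right. The formal charges on N3 and O1 are gone on the right. C2 takes S8 and O1 takes C6, so the sulfur ends up on the carbon with the vinyl group, and the oxygen on the carbon with the two methyl groups. The product, `C=C[C:2]1=[N:3][O:1][C:6](C)(C)[S:8]1`, holds a ring of five atoms. Read round it with me: C2, N3, O1, C6, S8 and back to C2. The double bond of the vinyl group stands outside that ring.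

You will want numbers now, and they need two conventions. For energies, unless the sentence names something else, read every energy as electronic energy at B3LYP-D3(BJ)/def2-SVP in the gas phase and every barrier as measured from the complex of the two partners. For bonds, bond orders are Wiberg bond orders in the IAO basis and charges are IAO charges.

Now look at the pair C2 and S8 and the pair O1 and C6 on the path. 2% into the stretch of the path in which the bonds change, the electronic energy at B3LYP-D3(BJ)/def2-SVP in the gas phase stands at 4.7 kcal/mol above the complex of the two partners; C2-S8 is 2.85 Å long (bond order 0.05), O1-C6 is 2.63 Å long (0.06).

Where does the transition state lie? In the calculation, the transition state lies at 34% of the stretch of the path in which the bonds change.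

And how high does it stand? The calculation finds a barrier of 8.7 kcal/mol above the complex of the two partners, in electronic energy at B3LYP-D3(BJ)/def2-SVP in the gas phase. Beside it stands a barrier of 10.2 kcal/mol above the complex of the two partners, in electronic energy at ωB97M-V/def2-TZVP//B3LYP-D3(BJ)/def2-SVP in the gas phase.

Is that transition state early or late, then? Early or late is judged here by the bond orders: on average the two forming bonds have come 24% of their way at the transition state (early under 40%, late over 60%), which makes it early; the place on the way, in per cent of the stretch, is a second measure. Along the path the bonds change in one stage.

Now stay with C2-S8 and O1-C6 and go on along the path. 74% into the stretch of the path in which the bonds change, the electronic energy at B3LYP-D3(BJ)/def2-SVP in the gas phase stands at 9.3 kcal/mol below the complex of the two partners; C2-S8 is 2.05 Å long (bond order 0.80), O1-C6 is 1.86 Å long (0.63). From the point at 74% of that stretch the energy has 23.1 kcal/mol yet to fall to the minimum at the product end of the path. The calculation gives a reaction energy of -32.4 kcal/mol between the minima at the two ends of the path, in electronic energy at B3LYP-D3(BJ)/def2-SVP in the gas phase. For steps of this kind the more reliable ωB97M-V/def2-TZVP puts the reaction energy about 10 kcal/mol lower than B3LYP-D3(BJ)/def2-SVP does, which would make it about -42 kcal/mol for this step.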